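Put an acetyl group on a ring carbon of a cyclopentadiene, beside a methyl group: to which of the two neighbouring ring carbons does it shift?

Start with the structure you have in front of you, `CCC[C:8]1=[CH:7][C@:9](C)([C:4](C)=O)[CH:2]=[CH:3]1`. Read the ring: C9, C7, C8, C3 and C2, five carbons, with double bonds at C7-C8 and C2-C3. C9 carries the methyl group and the acetyl group, and C4 is the carbonyl carbon of that acetyl group. What is on either side of C9? On one side stands C7, bonded to C8, and C8 bears the propyl chain. On the other side stands C2, bonded to C3, and C3 bears a hydrogen. There is your fork, and each branch has a name.

Take the shift towards the group, drawn as `CCC[C:8]1=[CH:7][C@:9](C)([C:4](C)=O)[CH:2]=[CH:3]1>>CCC[C:8]1=[CH:3][CH:2]=[C:9](C)[C@H:7]1[C:4](C)=O`. Here C4-C7 forms and C4-C9 breaks. Look at what the ring has to do in response: C9-C2 rises to a double bond, C8-C3 rises to a double bond, C7-C8 drops to a single bond and C3-C2 drops to a single bond. C7 keeps its hydrogen and now carries the acetyl group as well.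

Now the rival, the shift to the remote carbon, drawn as `CCC[C:8]1=[CH:7][C@@:9](C)([C:4](C)=O)[CH:2]=[CH:3]1>>CCC[C:8]1=[CH:3][C@H:2]([C:4](C)=O)[C:9](C)=[CH:7]1`. The reactant in this drawing is the mirror image of the one you started with, but either enantiomer can take either path. Here C4-C2 forms and C4-C9 breaks. The ring answers differently: C9-C7 rises to a double bond, C3-C8 rises to a double bond, C2-C3 drops to a single bond and C8-C7 drops to a single bond. This time C2 is the carbon that holds a hydrogen and the acetyl group.

That leaves you with open questions. What do the two distances to C4 look like at each saddle point? How high is each barrier? And do the two paths differ at all?

Begin with the group shift. In the optimised structure, C4-C7 at the transition state of the shift towards the group path, 1.93 Å, and C4-C9, 1.94 Å, are about the same. And on the rival path? The computed saddle point tells you that C4-C2 at the transition state of the shift to the remote carbon path, 1.95 Å, and C4-C9, 1.96 Å, are about the same.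

Now you need energies, and here is the ground they stand on: the level is ωB97M-V/def2-TZVP//B3LYP-D3(BJ)/def2-SVP in the gas phase, the energies are given in electronic energy and a barrier is counted from the reactant at its lowest located minimum, unless something else is named. How high are the two barriers, then? In the calculation, the barrier in electronic energy above the reactant at its lowest located minimum at ωB97M-V/def2-TZVP//B3LYP-D3(BJ)/def2-SVP in the gas phase on the shift towards the group path, 29.5 kcal/mol, and that on the shift to the remote carbon path, 29.5 kcal/mol, are about the same. Put as a gap, the barrier in electronic energy above the reactant at its lowest located minimum at ωB97M-V/def2-TZVP//B3LYP-D3(BJ)/def2-SVP in the gas phase of the shift to the remote carbon path and that of the shift towards the group path lie 0.0 kcal/mol apart, which counts as about the same. So what is the verdict on our opening question? The shift to the remote carbon path and the shift towards the group path lie too close to name a winner.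

What about the far end of each path? The group shift ends at `CCCC1=CC=C(C)[C@H]1C(C)=O`, and the remote shift ends at `CCCC1=C[C@H](C(C)=O)C(C)=C1`. For these two products, the reaction energy in electronic energy between the reactant and the product, each at its lowest located minimum at ωB97M-V/def2-TZVP//B3LYP-D3(BJ)/def2-SVP in the gas phase on the shift towards the group path, -1.9 kcal/mol, and that on the shift to the remote carbon path, -2.5 kcal/mol, are about the same.

Where on its path does each saddle point lie? The transition state is central in both paths. To compare how far the bonds have changed, you need a scale, and here the bond orders are of Wiberg's kind, in the IAO basis, at B3LYP-D3(BJ)/def2-SVP. On that scale, the two paths are about the same in the C4-C9 distance, the mean share of their change in bond order that the two forming and breaking bonds have made and the synchronicity, all at the transition state.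

One further look at the two barriers, at the geometry's own level: the barrier in electronic energy above the reactant at its lowest located minimum at B3LYP-D3(BJ)/def2-SVP in the gas phase on the shift towards the group path, 25.7 kcal/mol, and that on the shift to the remote carbon path, 25.8 kcal/mol, are about the same.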